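What share of its path has this step covered at the saddle point, and where does that stand among the steps of its class?

At the reactant end of the path, before any bond has started to change, there is one molecule, and the step as drawn is `CC(C)[C@@]1(C)C[C@H:7]2[N:9]=[N:4][C@@H:1]1[CH:2]=[N:5]2>>CC(C)[C@@]1(C)C[CH:7]=[N:5][CH:2]=[CH:1]1.[N:4]#[N:9]`. On the right stand two molecules, `CC(C)[C@]1(C)C=CN=CC1` and `N#N`.

As drawn, from left to right, this step is a retro-Diels-Alder loss of dinitrogen from the bicyclic adduct of an azine and an alkene.

The reactant has two bridgehead carbons, C1 and C7, each of which carries one hydrogen. Three bridges of two atoms each join them. One bridge is N4 and N9, linked by a double bond, with N4 on C1 and N9 on C7. Another is C2 and N5, also linked by a double bond, with C2 on C1 and N5 on C7; C2 carries one hydrogen and N5 carries none. The remaining bridge is all carbon: a quaternary carbon bonded to C1 and a methylene bonded to C7.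

The groups of the molecule stand on that quaternary carbon, which bears a methyl group and an isopropyl group. C1 therefore has this fully substituted carbon as a neighbour, while C7 has the methylene. Neither C1 nor C7 bears a group of its own beyond its hydrogen. The two bonds that are to go thus have different surroundings: C1 lies between the quaternary carbon and C2, and C7 lies between the methylene and N5.

Two bonds break, C1-N4 and N9-C7, and both are carbon-nitrogen single bonds. No bond forms between atoms that were apart in the reactant. N4 and N9 leave as dinitrogen, and N4-N9 rises to a triple bond. What stays behind is a six-membered ring with one nitrogen atom. In that ring C1-C2 rises to a double bond, N5-C2 drops to a single bond, and C7-N5 rises to a double bond. The chain C1, C2, N5, C7 then reads double, single, double. The reactant has three stereocentres as drawn, and the quaternary carbon is the one that remains in the product.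

The question for the path is what share of the change in C1-N4 and N9-C7 has been made at the saddle point.

A bond's progress is the share made of its change in Wiberg bond order from end to end of the path; the energies, electronic, in the gas phase, at B3LYP-D3(BJ)/def2-SVP, count from the minimum at the reactant end of the path. 8.6 kcal/mol up to the saddle point, -32.4 kcal/mol from end to end of the path. At the saddle point C1-N4 measures 1.86 Å (bond order 0.56) and N9-C7 measures 1.82 Å (bond order 0.56). The 376 steps of its class, computed alike, have a median of 39% for how far the two breaking bonds have come at the saddle point, and eight of ten lie between 36% and 42%; here it is 40% on the mean: this step lies inside that span. Cut in two at their median reaction energy, -35.3 kcal/mol, these steps stand so: the more downhill half has its saddle points at a median of 38%, the other half at 39%: within a point of each other: in this class the two halves do not part; this step is of the less downhill half. Its class beside two others computed alike, in the order of their median reaction energies; each gives that median and the median of how far the bonds have come at the saddle points: this step's class, 376 steps: -35.3 kcal/mol, 39%; a Claisen-type [3,3]-sigmatropic rearrangement of an allyl vinyl or allyl aryl ether, sulfide or amine, 2,211 steps: -16.3 kcal/mol, 44%; a [2,3] rearrangement of an allyl sulfinate to an allyl sulfone, 38 steps: +3.2 kcal/mol, 46%. Within 3 points of the median of this step's class: there lie eight of ten or more of its steps, and so much a next step of the class has to allow for. At the more reliable ωB97M-V/def2-TZVP the median reaction energy for the [2,3] rearrangement of an allyl sulfinate to an allyl sulfone would be about -11 kcal/mol in place of +3.2 kcal/mol, so over half of the steps counted for it are downhill, not uphill.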